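What sits on the reacting atoms? Read it off the drawing, with you and me going from left to right: `[N-:4]=[N+:9]=[O:2].COC[C:5](C(=O)OC)=[CH2:6]>>COC[C@:5]1(C(=O)OC)[N:4]=[N:9][O:2][CH2:6]1`. As drawn, from left to right, this step is a 1,3-dipolar cycloaddition of nitrous oxide to an alkene. On the left you have two molecules. One is nitrous oxide, a chain of three atoms, N4, N9 and O2, drawn with a negative formal charge on N4 and a positive one on N9. The other is an alkene with the double bond C6-C5. Its C6 is a methylene end with two hydrogens, and its C5 carries two groups, a methoxymethyl group and a methyl ester group. What do you have on the right? One molecule, a ring of five atoms running C5, N4, N9, O2, C6, with no formal charges left. Which bonds are new? O2-C6 forms at the methylene end, and N4-C5 forms at the carbon with the two groups. And which are gone? The double bond C6-C5 drops to a single bond, and O2-N9 drops to a single bond. In the ring, C5 has four different neighbours, N4, C6 and the two groups, and the drawing gives it one definite configuration. One set of geometries, optimised at B3LYP-D3(BJ)/def2-SVP, serves both levels; all energies are electronic energies in the gas phase; reaction energies are differences between the separate, relaxed molecules of the two sides. At B3LYP-D3(BJ)/def2-SVP this step's reaction energy is -4.5 kcal/mol; at B3LYP-D3(BJ)/def2-TZVP it is 0.0 kcal/mol: the reaction energy shifts by +4.5 kcal/mol. For this class (152 counted steps), the median shift is +4.0 kcal/mol, with eight of ten between +3.4 kcal/mol and +4.7 kcal/mol; among those counted, this step lies inside that span. Given a further step of the class, the reaction energy at B3LYP-D3(BJ)/def2-TZVP is estimated as the one at B3LYP-D3(BJ)/def2-SVP plus 4.0 kcal/mol, usually to within 0.7 kcal/mol, that span's farthest reach from its median; the margin tells how well the one level can stand in for the other in this class, not how accurate either is. Worked on this step, -4.5 kcal/mol plus 4.0 kcal/mol makes -0.5 kcal/mol; the calculation at B3LYP-D3(BJ)/def2-TZVP has 0.0 kcal/mol, 0.5 kcal/mol away, inside the margin.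

How often such an estimate holds was counted on some computed cases of the class; for further cases it may hold less often.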